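When I swap one group on the aldehyde that closes this bromine-bearing ring, how high is the barrier in each case, and what else changes from one case to the next?

Let us start with that one position. It is the methylene carbon next to the aldehyde carbon, and four groups are tried on it: oxazol-2-yl, ethoxy, fluoro and pentafluorophenyl. The four aldehydes are `O=CCc1ncco1`, `CCOCC=O`, `O=CCF` and `O=CCc1c(F)c(F)c(F)c(F)c1F`. Each of them meets the same diene, `C=CC(=C)Br`.

Now look at one member drawn in full, with its reacting atoms labelled: `Br[C:9]([CH:7]=[CH2:2])=[CH2:4].c1coc(C[CH:1]=[O:8])n1>>Br[C:9]1=[CH:7][CH2:2][C@H:1](Cc2ncco2)[O:8][CH2:4]1`. The labels on the reacting atoms are the same in all four members, so this one drawing serves for the whole series. In the diene, C2 and C4 are the two end carbons, C7 and C9 are the inner carbons, and C9 carries the bromine. In the aldehyde, C1 is the carbonyl carbon and O8 its oxygen. Two bonds form, C2-C1 and C4-O8, and the reacting atoms make a ring of six atoms at the transition state. In the product, C7-C9 has risen to a double bond. C2-C7 and C9-C4 each drop to a single bond, and C1-O8 drops to a single bond as well.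

What differs, and where does it sit? The varied group is bonded to the methylene carbon, and that carbon is bonded to C1. As drawn, the groups fall into two pairs. Oxazol-2-yl and pentafluorophenyl are rings, joined to the methylene carbon through a ring carbon. Ethoxy and fluoro are joined to it through an oxygen atom and a fluorine atom.

So, how high are the barriers? One convention covers the energies below: unless something else is named, barriers are counted from the separated molecules and given in electronic energy, in the gas phase, at ωB97M-V/def2-TZVP//B3LYP-D3(BJ)/def2-SVP. Take the oxazol-2-yl and ethoxy members side by side: the barrier in electronic energy above the separated molecules at ωB97M-V/def2-TZVP//B3LYP-D3(BJ)/def2-SVP in the gas phase for the oxazol-2-yl member, 24.7 kcal/mol, and that for the ethoxy member, 24.5 kcal/mol, are about the same. Now the remaining two: the barrier in electronic energy above the separated molecules at ωB97M-V/def2-TZVP//B3LYP-D3(BJ)/def2-SVP in the gas phase for the fluoro member, 23.3 kcal/mol, and that for the pentafluorophenyl member, 23.7 kcal/mol, are about the same. The series as a whole has a range of 1.4 kcal/mol between the lowest and the highest value of the barrier in electronic energy above the separated molecules at ωB97M-V/def2-TZVP//B3LYP-D3(BJ)/def2-SVP in the gas phase in the series.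

What about the energy of the whole reaction? The calculation arrives at a reaction energy for the oxazol-2-yl member of -29.4 kcal/mol in electronic energy between the separate, relaxed molecules of the two sides at ωB97M-V/def2-TZVP//B3LYP-D3(BJ)/def2-SVP in the gas phase. Next stands a reaction energy for the ethoxy member of -29.3 kcal/mol in electronic energy between the separate, relaxed molecules of the two sides at ωB97M-V/def2-TZVP//B3LYP-D3(BJ)/def2-SVP in the gas phase. Then comes a reaction energy for the fluoro member of -30.9 kcal/mol in electronic energy between the separate, relaxed molecules of the two sides at ωB97M-V/def2-TZVP//B3LYP-D3(BJ)/def2-SVP in the gas phase. Beside it stands a reaction energy for the pentafluorophenyl member of -30.0 kcal/mol in electronic energy between the separate, relaxed molecules of the two sides at ωB97M-V/def2-TZVP//B3LYP-D3(BJ)/def2-SVP in the gas phase.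

Now turn to the saddle points themselves. How long are the two forming bonds there? The optimised structures have C2-C1 at 2.04 Å and C4-O8 at 2.04 Å at the transition state of the oxazol-2-yl member, and C2-C1 at 2.03 Å and C4-O8 at 2.02 Å at the transition state of the ethoxy member. The other two have C2-C1 at 2.03 Å and C4-O8 at 2.04 Å at the transition state of the fluoro member, and C2-C1 at 2.06 Å and C4-O8 at 2.01 Å at the transition state of the pentafluorophenyl member.

Lengths alone leave one question open: how far have these bonds come in terms of bonding? For that question, the bond orders are of Wiberg's kind, in the IAO basis, at B3LYP-D3(BJ)/def2-SVP. The transition state is central in all four members. On average the two forming bonds stand at 41% of their change in bond order at the transition state of the oxazol-2-yl member, and on average the two forming bonds stand at 42% of their change in bond order at the transition state of the ethoxy member. On average the two forming bonds stand at 42% of their change in bond order at the transition state of the fluoro member, and on average the two forming bonds stand at 42% of their change in bond order at the transition state of the pentafluorophenyl member.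

One last question remains: how evenly do the two bonds change? The calculation finds a synchronicity of 0.86 at the transition state of the oxazol-2-yl member and a synchronicity of 0.90 at the transition state of the ethoxy member. The remaining pair shows a synchronicity of 0.89 at the transition state of the fluoro member and a synchronicity of 0.89 at the transition state of the pentafluorophenyl member.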